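Which groups sit on the reacting atoms? The reaction as drawn carries them: `COC[C:1](COC)=[C:3]=O.CO[C:8]#[CH:6]>>COC[C:1]1(COC)[C:3](=O)[CH:6]=[C:8]1OC`.

The step drawn here, read from left to right, is a [2+2] cycloaddition of a ketene with an alkyne to a cyclobutenone.

What is the ketene here? Its C1 bears two methoxymethyl groups and is double-bonded to C3, and C3 is double-bonded to an oxygen atom. The two groups on C1 are alike, and each is bound to C1 through its methylene carbon.

What is the alkyne? Its two carbons, C6 and C8, are joined by a triple bond. C8 bears a methoxy group, bound through its oxygen atom, and C6 bears a hydrogen atom.

What is the product? It is a single molecule, a cyclobutenone whose ring has four carbon atoms: C1, C3, C6 and C8. C3 is the carbonyl carbon of the ring, C1 is the ring carbon with the two methoxymethyl groups, and C6 and C8 are the two alkene carbons.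

Which bonds are new, and which are gone? Two bonds form: C1-C8 joins the disubstituted ketene carbon to the methoxy-bearing alkyne carbon, and C3-C6 joins the carbonyl carbon to the hydrogen-bearing alkyne carbon. No bond breaks outright. C1-C3 drops to a single bond, and C6-C8 drops to a double bond.

The two levels differ in how the energy is computed, not in the structures: the geometries are those of B3LYP-D3(BJ)/def2-SVP; by reaction energy is meant the difference between the separate, relaxed molecules of the two sides; the energies are electronic, in the gas phase.

For this step the calculation gives a reaction energy of -60.8 kcal/mol at B3LYP-D3(BJ)/def2-SVP and of -51.6 kcal/mol at B3LYP-D3(BJ)/def2-TZVP, a shift of +9.2 kcal/mol.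

For this class (108 counted steps), the median shift is +7.3 kcal/mol and eight of ten fall between +6.0 kcal/mol and +9.0 kcal/mol; this step is among those counted and lies over that span.

For a further step in this class, its reaction energy at B3LYP-D3(BJ)/def2-SVP plus 7.3 kcal/mol stands for the one at B3LYP-D3(BJ)/def2-TZVP; 1.7 kcal/mol is the margin, as far as that span reaches from the median; such a margin covers the move from one level to the other and says nothing of the error left at the second.

Worked on this step, -60.8 kcal/mol plus 7.3 kcal/mol makes -53.5 kcal/mol; at B3LYP-D3(BJ)/def2-TZVP the calculation gives -51.6 kcal/mol; the difference, 1.9 kcal/mol, is outside the margin; if the 7.3 kcal/mol is left out, the gap comes to 9.2 kcal/mol.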